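`C[C:6]1([C:8](=O)c2ccccn2)[CH:1]=[CH:5][CH:9]=[CH:3]1`

C6 carries two groups besides its ring bonds: a methyl group and an acyl group, whose carbonyl carbon C8 is joined to a pyridine ring at the carbon next to nitrogen. The reactant is built on a five-membered carbon ring with two double bonds. C6 is the one ring carbon with no hydrogen on it. Its neighbours are C1 and C3, and each of these has one hydrogen. C1 is double-bonded to C5, C3 is double-bonded to C9, and the single bond C5-C9 sits between them.

The reaction as drawn is `C[C:6]1([C:8](=O)c2ccccn2)[CH:1]=[CH:5][CH:9]=[CH:3]1>>C[C:6]1=[CH:3][CH:9]=[CH:5][C@@H:1]1[C:8](=O)c1ccccn1`. The step drawn here, read from left to right, is a [1,5]-sigmatropic shift of an acyl group around a cyclopentadiene ring.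

Reading across the arrow, the C8-C6 bond breaks and the C8-C1 bond forms. C1-C5 drops to a single bond, and so does C9-C3. C5-C9 rises to a double bond, and so does C6-C3. The methyl group stays where it was, and C1 ends up holding the acyl group and its own hydrogen.

How high is the climb between these two structures? Does that number hold still when the method changes, or when the medium does? One saddle point can be quoted as several numbers, each of them correct, so the convention has to come with the figure.

As a working convention, energies are given in electronic energy at ωB97M-V/def2-TZVP//B3LYP-D3(BJ)/def2-SVP in the gas phase and a barrier is counted from the reactant at its lowest located minimum, unless something else is named. On that footing the step has a barrier of 27.1 kcal/mol in electronic energy above the reactant at its lowest located minimum at ωB97M-V/def2-TZVP//B3LYP-D3(BJ)/def2-SVP in the gas phase.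

Now the same saddle point under other methods. Level after level on the same structures (the saddle point and the minima on both sides, from B3LYP-D3(BJ)/def2-SVP), the barrier in electronic energy above the reactant at its lowest located minimum in the gas phase reads 23.5 kcal/mol at B3LYP-D3(BJ)/def2-SVP, 23.8 kcal/mol at B3LYP-D3(BJ)/6-31G(d), 25.8 kcal/mol at ωB97X-D/def2-SVP, 26.1 kcal/mol at ωB97X-D/def2-TZVP and 27.1 kcal/mol at ωB97M-V/def2-TZVP.

Each of these can be held against the method that produced the geometries. Going from B3LYP-D3(BJ)/def2-SVP to B3LYP-D3(BJ)/6-31G(d)//B3LYP-D3(BJ)/def2-SVP, in electronic energy in the gas phase, moves the barrier, counted from the reactant at its lowest located minimum, by 0.3 kcal/mol: the two values count as about the same. Next in line, going from B3LYP-D3(BJ)/def2-SVP to ωB97X-D/def2-SVP//B3LYP-D3(BJ)/def2-SVP, in electronic energy in the gas phase, raises the barrier, counted from the reactant at its lowest located minimum, by 2.3 kcal/mol. Then, going from B3LYP-D3(BJ)/def2-SVP to ωB97X-D/def2-TZVP//B3LYP-D3(BJ)/def2-SVP, in electronic energy in the gas phase, raises the barrier, counted from the reactant at its lowest located minimum, by 2.6 kcal/mol.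

The medium is the last thing to change. At B3LYP-D3(BJ)/def2-SVP, in electronic energy, a conductor-like polarizable continuum model of acetonitrile in place of the gas phase moves the barrier, counted from the reactant at its lowest located minimum, by 0.6 kcal/mol: the two values count as about the same. With the second model of that solvent, at B3LYP-D3(BJ)/def2-SVP, in electronic energy, the SMD (solvation model based on density) continuum model of acetonitrile in place of the gas phase moves the barrier, counted from the reactant at its lowest located minimum, by 0.7 kcal/mol: the two values count as about the same. For the other solvent, at B3LYP-D3(BJ)/def2-SVP, in electronic energy, a conductor-like polarizable continuum model of toluene in place of the gas phase moves the barrier, counted from the reactant at its lowest located minimum, by 0.3 kcal/mol: the two values count as about the same. Its second model completes the set: at B3LYP-D3(BJ)/def2-SVP, in electronic energy, the SMD (solvation model based on density) continuum model of toluene in place of the gas phase moves the barrier, counted from the reactant at its lowest located minimum, by 0.3 kcal/mol: the two values count as about the same.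

That leaves the question of where the step leads, with the acyl group on C1.

The step shows a reaction energy of -5.0 kcal/mol in electronic energy between the minima at the two ends of the path at B3LYP-D3(BJ)/def2-SVP in the gas phase.

The step has a reaction energy of -3.8 kcal/mol in electronic energy between the minima at the two ends of the path at ωB97M-V/def2-TZVP//B3LYP-D3(BJ)/def2-SVP in the gas phase.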